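`c1c(cc(/C=C/c2ccc(cc2)OC)c(c1OC)/[CH:4]=[CH:8]/[C:9](c1cc(ccc1)Cl)=O)OC.[S-:1]CCO`

Notes on this step, structures first. C4 is an alkene carbon bonded to an aryl ring with two methoxy groups and a styryl arm. C8 is its alkene partner, and C9, next to C8, is the carbonyl carbon, which carries a chlorophenyl ring. S1 is the anionic sulfur of the hydroxyethanethiolate. As drawn: `c1c(cc(/C=C/c2ccc(cc2)OC)c(c1OC)/[CH:4]=[CH:8]/[C:9](c1cc(ccc1)Cl)=O)OC.[S-:1]CCO>>OCC[S:1][C@H:4](c1c(/C=C/c2ccc(cc2)OC)cc(cc1OC)OC)/[CH:8]=[C:9](\[O-])c1cc(Cl)ccc1`. C4-S1 forms. In the product C4-C8 falls to a single bond and C8-C9 rises to a double bond, and the oxygen on C9 ends singly bonded and bears the negative charge.

Read left to right, the step is a conjugate addition of a thiolate to an unsaturated carbonyl compound.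

Now the forecast. In the gas phase a bare thiolate should be a soft, polarisable nucleophile. The forecaster thought the substrate would be a good acceptor. It reasoned that the product anion would spread charge better than the thiolate, which would keep the intrinsic barrier small. The forecaster argued that attraction between anion and substrate ahead of attack would raise the apparent barrier. The forecaster reasoned that the aryl ring on C4 would donate into the acceptor and make C4 less electrophilic. It also expected that ring to get in the way of sulfur, and it expected attack to cost the conjugation between ring and alkene. It concluded that these effects should push the barrier up. The forecaster reasoned that sulfur forms long bonds. It expected a fairly early transition state for a soft anion addition, with a long forming C4-S1 bond. The neural network potential OrbMol v2 provided both energies and geometries. The potential mimics ωB97M-V/def2-TZVPD. A small network trained on like steps at the potential's target DFT level corrected geometries and energies alike.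

Now the saddle point. The optimised structure has C4-S1 of length 2.76 Å at the transition state. The guess of 2.45 Å for C4-S1 lay 0.31 Å too short. The product side shows C4-S1 measuring 1.88 Å at the path's end.

How far have the bonds changed? GFN2-xTB provided the Wiberg bond orders and the charges. The calculation returns C4-S1 with a bond order of 0.24 at the transition state, C4-C8 with a bond order of 1.57 and C8-C9 with a bond order of 1.18.

Which partner gives electrons? The hydroxyethanethiolate has given up electron density at the saddle point, and the substrate has taken up electron density at the transition state.

On to the energies. Energies are gas-phase electronic energy, measured from the partners' complex. The climb comes out as a barrier of 4.7 kcal/mol. The blind forecast of 7.0 kcal/mol for the barrier ended up 2.3 kcal/mol too high. For the step as a whole, the calculation returns a -7.8 kcal/mol reaction energy between the two end minima. One arrangement and conformer of the partners was followed, and a lower one may exist. Not drawn is a hydrogen bond at the saddle point and at the end, from a hydroxyl hydrogen to an oxygen. The saddle point lies below the separated partners.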